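`COC(OC)[C:7](=[O:10])[CH:2]=[C:4]=[O:1].C[C:6]#[C:9]C`

Two bonds have to be made, O10-C6 and C4-C9, in this reaction: `COC(OC)[C:7](=[O:10])[CH:2]=[C:4]=[O:1].C[C:6]#[C:9]C>>COC(OC)[c:7]1[o:10][c:6](C)[c:9](C)[c:4](=[O:1])[cH:2]1`. As drawn, from left to right, this step is a [4+2] cycloaddition of an alpha-oxoketene with an alkyne to a 4H-pyran-4-one.

Reading the drawing as a synthetic chemist, I start with the partners. C4 is the ketene carbon that carries O1. C7 is the ketone carbon, bonded to O10 and to the dimethoxymethyl group, and C2 links C7 to C4. C6 and C9 are the alkyne carbons, each with a methyl group. O10 joins C6 and C4 joins C9, so a six-membered ring closes through O10, C6, C9, C4, C2 and C7. Nothing breaks outright, but the drawn bonds in that ring have to reorganise. O10-C7 drops to a single bond, C2-C4 drops to a single bond, and C7-C2 rises to a double bond. C6-C9 goes from a triple bond to a double bond.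

How high is the barrier for this step? And how far does that number differ from one level of theory to another? The saddle point and the minima on both sides were optimised at B3LYP-D3(BJ)/def2-SVP in the gas phase, and every other level here is a single point on those geometries. What follows is electronic energy at B3LYP-D3(BJ)/def2-SVP in the gas phase wherever nothing else is named, with each barrier counted from the complex of the two partners.

The shifts come ahead of the barriers themselves. For the first single point, set against B3LYP-D3(BJ)/def2-SVP, B3LYP/6-31G(d)//B3LYP-D3(BJ)/def2-SVP moves the barrier, counted from the complex of the two partners, by 1.0 kcal/mol, which counts as about the same, both in electronic energy in the gas phase. With that same basis set and another functional, set against B3LYP-D3(BJ)/def2-SVP, M06-2X/6-31G(d)//B3LYP-D3(BJ)/def2-SVP raises the barrier, counted from the complex of the two partners, by 4.2 kcal/mol, both in electronic energy in the gas phase. With a third functional, on a different basis set, set against B3LYP-D3(BJ)/def2-SVP, ωB97X-D/def2-SVP//B3LYP-D3(BJ)/def2-SVP raises the barrier, counted from the complex of the two partners, by 4.8 kcal/mol, both in electronic energy in the gas phase. Keeping that third functional on a new basis set, set against B3LYP-D3(BJ)/def2-SVP, ωB97X-D/def2-TZVP//B3LYP-D3(BJ)/def2-SVP raises the barrier, counted from the complex of the two partners, by 6.9 kcal/mol, both in electronic energy in the gas phase. With that basis set and a fourth functional, set against B3LYP-D3(BJ)/def2-SVP, ωB97M-V/def2-TZVP//B3LYP-D3(BJ)/def2-SVP raises the barrier, counted from the complex of the two partners, by 5.9 kcal/mol, both in electronic energy in the gas phase.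

So what does each barrier come to, in the same order? The optimisation's own energies give this step a 21.6 kcal/mol barrier in electronic energy above the complex of the two partners at B3LYP-D3(BJ)/def2-SVP in the gas phase. The first single point has a 20.6 kcal/mol barrier in electronic energy above the complex of the two partners at B3LYP/6-31G(d)//B3LYP-D3(BJ)/def2-SVP in the gas phase. The second has a 25.8 kcal/mol barrier in electronic energy above the complex of the two partners at M06-2X/6-31G(d)//B3LYP-D3(BJ)/def2-SVP in the gas phase. The third has a 26.4 kcal/mol barrier in electronic energy above the complex of the two partners at ωB97X-D/def2-SVP//B3LYP-D3(BJ)/def2-SVP in the gas phase. The fourth has a 28.5 kcal/mol barrier in electronic energy above the complex of the two partners at ωB97X-D/def2-TZVP//B3LYP-D3(BJ)/def2-SVP in the gas phase. The fifth has a 27.5 kcal/mol barrier in electronic energy above the complex of the two partners at ωB97M-V/def2-TZVP//B3LYP-D3(BJ)/def2-SVP in the gas phase.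

Now the energy between the two ends of the path, with the product `COC(OC)c1cc(=O)c(C)c(C)o1` on the other side, again in the same order. The optimisation's own energies give a reaction energy of -53.0 kcal/mol in electronic energy between the minima at the two ends of the path at B3LYP-D3(BJ)/def2-SVP in the gas phase. The first single point has a reaction energy of -52.6 kcal/mol in electronic energy between the minima at the two ends of the path at B3LYP/6-31G(d)//B3LYP-D3(BJ)/def2-SVP in the gas phase. The second has a reaction energy of -55.2 kcal/mol in electronic energy between the minima at the two ends of the path at M06-2X/6-31G(d)//B3LYP-D3(BJ)/def2-SVP in the gas phase. The third has a reaction energy of -55.4 kcal/mol in electronic energy between the minima at the two ends of the path at ωB97X-D/def2-SVP//B3LYP-D3(BJ)/def2-SVP in the gas phase. The fourth has a reaction energy of -49.6 kcal/mol in electronic energy between the minima at the two ends of the path at ωB97X-D/def2-TZVP//B3LYP-D3(BJ)/def2-SVP in the gas phase. The fifth has a reaction energy of -50.1 kcal/mol in electronic energy between the minima at the two ends of the path at ωB97M-V/def2-TZVP//B3LYP-D3(BJ)/def2-SVP in the gas phase.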